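`N#C[c:8]1[cH:5][cH:4]o[cH:7]1.CC(=O)/[CH:6]=[CH:2]/Cl`

Bonds to keep straight: C4-C2 forms and C7-C6 forms. Those are the only two new sigma bonds, and no bond is broken outright. The rest is reshuffling of the drawn double bonds. C4-C5 drops to a single bond, C8-C7 drops to a single bond, and C2-C6 drops to a single bond. C5-C8 rises to a double bond.

The partners are the furan `N#C[c:8]1[cH:5][cH:4]o[cH:7]1`, with the cyano group on C8, and the enone `CC(=O)/[CH:6]=[CH:2]/Cl`, with chlorine on C2 and the acetyl group on C6. C4 and C7 are the two ring carbons next to the furan oxygen. Each of them picks up one end of the alkene, so the oxygen ends up as a bridge in the bicyclic product `CC(=O)[C@H:6]1[C@@H:7]2O[C@@H:4]([CH:5]=[C:8]2C#N)[C@@H:2]1Cl`. In that product C7 is joined to both C6 and C8, which places the acetyl-bearing carbon on the same side as the cyano-bearing carbon. The chlorine-bearing C2 is attached to C4.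

At the saddle point the reacting atoms C4, C5, C8, C7, C6 and C2 form a ring of six atoms. The arrangement is endo, and the enone is s-cis. The saddle point and the minima on both sides were optimised at B3LYP-D3(BJ)/def2-SVP. Every other level below is a single point on those structures.

Questions for myself. How high is the barrier at the level of the optimisation? What does each of the other three levels do to that number? Which way does each shift go, and by how much?

Convention, said once: unless something else is named, an energy here is an electronic energy at B3LYP-D3(BJ)/def2-SVP in the gas phase, and a barrier is counted from the separated molecules.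

Shifts come before the absolute values. I keep the functional of the optimisation and take its second basis set: in electronic energy in the gas phase, the change from B3LYP-D3(BJ)/def2-SVP to B3LYP-D3(BJ)/def2-TZVP//B3LYP-D3(BJ)/def2-SVP raises the barrier, counted from the separated molecules, by 4.0 kcal/mol. Then comes the second functional in the basis set of the optimisation: in electronic energy in the gas phase, the change from B3LYP-D3(BJ)/def2-SVP to PBE0-D3(BJ)/def2-SVP//B3LYP-D3(BJ)/def2-SVP lowers the barrier, counted from the separated molecules, by 3.4 kcal/mol. For the remaining combination, in electronic energy in the gas phase, the change from B3LYP-D3(BJ)/def2-SVP to PBE0-D3(BJ)/def2-TZVP//B3LYP-D3(BJ)/def2-SVP moves the barrier, counted from the separated molecules, by 0.1 kcal/mol, which counts as about the same.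

Now the barriers themselves, in the same order of levels. My reference value for this step is a barrier of 17.0 kcal/mol in electronic energy above the separated molecules at B3LYP-D3(BJ)/def2-SVP in the gas phase. The next entry in my notes is a barrier of 21.0 kcal/mol in electronic energy above the separated molecules at B3LYP-D3(BJ)/def2-TZVP//B3LYP-D3(BJ)/def2-SVP in the gas phase. The third entry is a barrier of 13.5 kcal/mol in electronic energy above the separated molecules at PBE0-D3(BJ)/def2-SVP//B3LYP-D3(BJ)/def2-SVP in the gas phase. The fourth entry is a barrier of 16.8 kcal/mol in electronic energy above the separated molecules at PBE0-D3(BJ)/def2-TZVP//B3LYP-D3(BJ)/def2-SVP in the gas phase.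

Reaction energies get their own paragraph, again in that order. From furan plus enone to the bicycle, the optimised minima give a reaction energy of -8.7 kcal/mol in electronic energy between the separate, relaxed molecules of the two sides at B3LYP-D3(BJ)/def2-SVP in the gas phase. Second comes a reaction energy of -4.5 kcal/mol in electronic energy between the separate, relaxed molecules of the two sides at B3LYP-D3(BJ)/def2-TZVP//B3LYP-D3(BJ)/def2-SVP in the gas phase. Third in the list stands a reaction energy of -17.3 kcal/mol in electronic energy between the separate, relaxed molecules of the two sides at PBE0-D3(BJ)/def2-SVP//B3LYP-D3(BJ)/def2-SVP in the gas phase. The final value to note is a reaction energy of -14.1 kcal/mol in electronic energy between the separate, relaxed molecules of the two sides at PBE0-D3(BJ)/def2-TZVP//B3LYP-D3(BJ)/def2-SVP in the gas phase.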